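For the bonds that have to be made and broken, the atom labels of the drawn reaction are the guide: `C/[N+:6]([CH2-:5])=[CH:1]\C#N.N#C[C:2]#[CH:7]>>C[N:6]1[CH2:5][CH:7]=[C:2](C#N)[C@H:1]1C#N`. The step drawn here, read from left to right, is a 1,3-dipolar cycloaddition of an azomethine ylide to an alkyne. Two bonds form, C1-C2 and C5-C7, and each joins carbon to carbon. No atom leaves either molecule, and the drawn structures show no bond cleaved outright. The other changes in the drawn bonding are changes of order. C2-C7 is a triple bond in the alkyne and a double bond in the product, and in the ylide the double bond from the nitrogen to its cyano-bearing carbon becomes a single bond.

The ylide has three reacting atoms in a chain: C5, N6 and C1. N6 carries the formal positive charge and a methyl group. C5 is a methylene end with the formal negative charge, joined to N6 by a single bond. C1 is double-bonded to N6 and bears one hydrogen and a cyano group. The alkyne has two reacting atoms with different substituents: C2 bears a cyano group and C7 bears a hydrogen. The pairing as drawn therefore bonds the two cyano-bearing carbons, C1 and C2, to each other, and bonds the methylene end C5 to the hydrogen-bearing C7.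

The product has a new five-membered ring of N6, C5, C7, C2 and C1, and both formal charges are gone. C1 is now a stereocentre bearing its hydrogen and cyano group, and the double bond of the ring lies between C2 and C7. Counted from the complex of the two partners: electronic energies, gas phase, geometries from B3LYP-D3(BJ)/def2-SVP throughout. From the separated molecules this step's barrier at M06-2X/def2-TZVP reads 0.2 kcal/mol; they first bind to a complex 2.9 kcal/mol below them, and from that complex the barriers here are counted. Between M06-2X/def2-TZVP and ωB97M-V/def2-TZVP this step's barrier moves by -0.3 kcal/mol: from 3.1 kcal/mol to 2.8 kcal/mol. Over 137 steps of the class, computed alike, that change has a median of -0.5 kcal/mol; its middle eight tenths run from -0.9 kcal/mol to -0.2 kcal/mol: this step lies inside that span. What to allow for on a next step of this class computed alike: 0.4 kcal/mol around the barrier at M06-2X/def2-TZVP with the class's median added, as in eight of ten or more of these steps. On this step itself 3.1 kcal/mol with the median added gives 2.6 kcal/mol, 0.2 kcal/mol from the 2.8 kcal/mol at ωB97M-V/def2-TZVP: within that allowance; without the median added the miss is 0.3 kcal/mol; this step is itself among the 137 steps counted.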